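In `[BH3-:4][NH3+:3].c1cc(C[CH:6]=[O:8])ccn1>>[BH2:4][NH2:3].c1cc(C[CH2:6][OH:8])ccn1`, the bonds H3-O8 and H4-C6 have to be made and the bonds H3-N3 and B4-H4 have to be broken. As drawn, from left to right, this step is a transfer of two hydrogens from an amine borane to a carbonyl group. The hydrogens come from `[BH3-:4][NH3+:3]`, a molecule with two heavy atoms joined by a single bond. B4 carries three hydrogens, among them H4, and a formal negative charge. N3 carries three hydrogens, among them H3, and a formal positive charge. The other reactant, `[O:8]=[CH:6]Cc1ccncc1`, is an aldehyde. Its C6 bears one hydrogen, a double bond to O8 and a methylene group. That methylene group links C6 to a six-membered pyridine ring, at the ring carbon opposite the ring nitrogen. O8 bears no hydrogen and is bonded to C6 alone. The ring and the methylene group hold none of the named atoms, and the ring nitrogen carries no hydrogen. Six atoms take part in the reaction: H4, B4, N3, H3, O8 and C6. The hydrogen H4 is lost from boron and goes to carbon, and the hydrogen H3 is lost from nitrogen and goes to oxygen. Each end of the carbonyl group thus receives one hydrogen, and C6-O8 drops to a single bond. The products are `[BH2:4][NH2:3]` and the alcohol `[OH:8][CH2:6]Cc1ccncc1`. In the alcohol, C6 now bears two hydrogens and O8 bears the former H3. In the other product, B4 and N3 each bear two hydrogens and no formal charge, and they are still drawn with a single bond between them. Counted from the complex of the two partners: electronic energies, gas phase, geometries from B3LYP-D3(BJ)/def2-SVP throughout. The two molecules first bind to a complex that lies 14.3 kcal/mol below them at B3LYP-D3(BJ)/def2-SVP; the saddle point lies above that complex and 5.7 kcal/mol below the separated molecules: hence the barriers here count from the complex. Keep basis-set superposition in mind: with a double-zeta basis, partners that sit close use each other's basis functions, so the complex and the saddle point both come out a few kcal/mol too low relative to the separated molecules. Between B3LYP-D3(BJ)/def2-SVP and B3LYP-D3(BJ)/def2-TZVP this step's barrier moves by +1.7 kcal/mol: from 8.6 kcal/mol to 10.3 kcal/mol. Its class, 155 steps computed alike, has a median of +1.4 kcal/mol for that change, with eight of ten from +0.7 kcal/mol to +1.9 kcal/mol: this step lies inside that span. In eight of ten or more of these steps the class's median, added to the barrier at B3LYP-D3(BJ)/def2-SVP, gave the barrier at B3LYP-D3(BJ)/def2-TZVP to within 0.7 kcal/mol: on a next step of the class computed alike allow for that much. This step's own sum, 10.0 kcal/mol, misses its barrier at B3LYP-D3(BJ)/def2-TZVP by 0.3 kcal/mol: within the allowance; without the median added the miss is 1.7 kcal/mol; this step is one of the 155 steps counted.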